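At first sight the forecaster thought of a cycloreversion that would cut a four-membered lactone ring straight across. The reactant is `C[C@:1]1(C(F)F)[CH2:5][C:3](=O)[O:6]1`. Its ring consists of C1, C5, C3 and O6, in that order around the ring. C1 bears a methyl group and a difluoromethyl group, C5 is a methylene group, and C3 carries the carbonyl oxygen of the lactone. C5-C1 and O6-C3 break, while C1-O6 rises to a double bond and C5-C3 rises to a double bond. One fragment contains C1 with O6 and is the ketone `CC(=O)C(F)F`. The other contains C3 with C5 and is the ketene `C=C=O`.

The forecaster reasoned that the step would be the reverse of the addition of a ketene to a ketone. It expected the opening to be strongly endothermic, since a fully bonded ring would give way to two pi systems. The forecaster concluded that the transition state should be late. It reasoned that the ring should be largely torn open at that point. The forecaster reasoned that this endothermic cost should also set the height of the barrier. In the forward addition, O6 should attach to the central ketene carbon C3, and C5-C1 should close afterward. The forecaster inferred that C5-C1 would break first in the reverse direction. That bond was expected to be the longer of the two at the transition state, and O6-C3 was expected to be only partly stretched.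

The energies come first. Barriers are counted from the minimum at the reactant end of the path; unless something else is named they are given in electronic energy, in the gas phase, at ωB97M-V/def2-TZVP//B3LYP-D3(BJ)/def2-SVP. Between the two ends of the path, the calculation yields a reaction energy in electronic energy between the minima at the two ends of the path at ωB97M-V/def2-TZVP//B3LYP-D3(BJ)/def2-SVP in the gas phase that comes to 28.6 kcal/mol. The next question is how high the saddle point stands. With the saddle point and the minima on both sides kept as optimised at B3LYP-D3(BJ)/def2-SVP, the barrier in electronic energy above the minimum at the reactant end of the path in the gas phase comes to 53.7 kcal/mol at B3LYP-D3(BJ)/def2-SVP, 60.9 kcal/mol at M06-2X/6-31G(d), 57.9 kcal/mol at M06-2X/def2-TZVP, 59.3 kcal/mol at ωB97X-D/def2-TZVP and 57.9 kcal/mol at ωB97M-V/def2-TZVP. The blind forecast of 54.0 kcal/mol for the barrier in electronic energy above the minimum at the reactant end of the path at ωB97M-V/def2-TZVP//B3LYP-D3(BJ)/def2-SVP in the gas phase came out 3.9 kcal/mol too low.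

Two solvent continua offer a further view of the same climb. Going from the gas phase to the SMD (solvation model based on density) continuum model of toluene at B3LYP-D3(BJ)/def2-SVP, in electronic energy, raises the barrier, counted from the reactant at its lowest located minimum, by 1.3 kcal/mol. Going from the gas phase to the SMD (solvation model based on density) continuum model of acetonitrile at B3LYP-D3(BJ)/def2-SVP, in electronic energy, raises the barrier, counted from the reactant at its lowest located minimum, by 2.2 kcal/mol.

The structure of the saddle point is the next thing to inspect. Its vibrations include a single imaginary frequency of 524i cm-1, and along the path the bonds change in one stage. Both ring bonds that break take part in that mode. Of the stretching of the two breaking bonds in the imaginary mode, C5-C1 makes up 37%, and of the stretching of the two breaking bonds in the imaginary mode, O6-C3 makes up 63%.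

The distances come next, one ring bond at a time. The optimised structures give a C5-C1 distance of 1.54 Å at the reactant end of the path and a C5-C1 distance of 2.27 Å at the transition state. The forecast of 2.30 Å for C5-C1 came out 0.03 Å too long, which counts as a hit. The second ring bond has an O6-C3 distance of 1.37 Å at the reactant end of the path and an O6-C3 distance of 1.78 Å at the transition state. The forecast of 1.85 Å for O6-C3 came out 0.07 Å too long, which counts as a hit.

Two further quantities describe the saddle point: atomic charges and bond orders. By bond order is meant the Wiberg bond order in the IAO basis, by charge the IAO charge, at B3LYP-D3(BJ)/def2-SVP. For the methylene carbon the calculation records C5 with a charge of -0.33 e at the reactant end of the path and C5 with a charge of -0.47 e at the transition state. The ring carbon with the methyl group has C1 with a charge of 0.21 e at the reactant end of the path and C1 with a charge of 0.35 e at the transition state. The ring oxygen shows O6 with a charge of -0.37 e at the reactant end of the path and O6 with a charge of -0.40 e at the transition state. The carbonyl carbon shows C3 with a charge of 0.52 e at the reactant end of the path and C3 with a charge of 0.46 e at the transition state.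

The bond orders then describe the ring as it opens. The saddle point has a C5-C1 bond order of 0.32 and an O6-C3 bond order of 0.44. Within the two emerging fragments it has a C5-C3 bond order of 1.38 and a C1-O6 bond order of 1.40. The remaining question is the position of the saddle point along the path. C5-C1 stands at 67% of its change in bond order, and O6-C3 stands at 58% of its change in bond order. On average the two breaking bonds stand at 63% of their change in bond order. The blind forecast that the transition state would be late holds: the transition state is late.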